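The bonds to be made and broken are read off the reaction as drawn, `C[CH:8]=[N+:2]=[N-:9].COC[CH:3]=[CH2:7]>>COC[C@@H:3]1[C@H:8](C)[N:2]=[N:9][CH2:7]1`: C8-C3 and N9-C7 form, while C8-N2 and C3-C7 each drop to a single bond. The step drawn here, read from left to right, is a 1,3-dipolar cycloaddition of a diazo compound to an alkene.

The diazo compound `C[CH:8]=[N+:2]=[N-:9]` is diazoethane. C8 carries one hydrogen and a methyl group and is doubly bonded to N2, which is doubly bonded in turn to the terminal N9. As drawn, N2 bears the formal positive charge and N9 the formal negative charge. The alkene `[CH2:7]=[CH:3]COC` is allyl methyl ether. C3 and C7 share its carbon-carbon double bond; C7 is a methylene end with two hydrogens, and C3 carries one hydrogen and a methoxymethyl group. No bond of that group changes in the drawing. C8 and N9, the two ends of the diazo unit, take up the two ends of the alkene: C8 meets C3, the carbon with the substituent, and N9 meets C7, the methylene end. N2 takes on no new partner and stands between C8 and N9 on both sides of the arrow. At the saddle point the reacting atoms form a ring of five atoms.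

The product `COC[C@H:3]1[CH2:7][N:9]=[N:2][C@H:8]1C` is a five-membered ring of C3, C8, N2, N9 and C7, with a nitrogen-nitrogen double bond between N2 and N9 and the formal charges gone. C8 bears the methyl group and C3 the methoxymethyl group as ring substituents, and both are drawn as stereocentres with a defined configuration.

Counted from the separated molecules: electronic energies, gas phase, geometries from B3LYP-D3(BJ)/def2-SVP throughout. At M06-2X/def2-TZVP this step's barrier is 16.3 kcal/mol, at ωB97M-V/def2-TZVP 15.1 kcal/mol: a move by -1.2 kcal/mol. The class's own record, 633 steps computed alike: a median move of -1.5 kcal/mol, eight of ten from -2.0 kcal/mol to -0.9 kcal/mol: this step lies inside that span. In eight of ten or more of these steps the class's median, added to the barrier at M06-2X/def2-TZVP, gave the barrier at ωB97M-V/def2-TZVP to within 0.6 kcal/mol: on a next step of the class computed alike allow for that much. Held against this step: the sum, 14.8 kcal/mol, lies 0.3 kcal/mol from the barrier at ωB97M-V/def2-TZVP, 15.1 kcal/mol: inside the allowance.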